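Which bonds have to be made, and which broken, on the way across `Fc1ccc([C:8]#[N+:1][CH2-:7])cc1.FC(F)(F)[C:4]#[N:5]>>Fc1ccc([C:8]2=[N:1][CH2:7][N:5]=[C:4]2C(F)(F)F)cc1`?

The step drawn here, read from left to right, is a 1,3-dipolar cycloaddition of a nitrile ylide to a cyano group.

What does the left side hold? `[CH2-:7][N+:1]#[C:8]c1ccc(F)cc1` is the nitrile ylide, a chain of three atoms, C8, N1 and C7, with a formal plus charge on N1 and a formal minus charge on C7. `[N:5]#[C:4]C(F)(F)F` carries the cyano group, whose atoms C4 and N5 share a triple bond.

What does the right side hold? `Fc1ccc(C2=NCN=C2C(F)(F)F)cc1` is one molecule with no formal charges, built on a five-membered ring that contains two nitrogen atoms.

Which bonds are new? C8-C4 forms, and C7-N5 forms as well. Each end of the ylide chain has gained a bond to one atom of the cyano group, and these two new bonds close the ring.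

Which bonds are gone? No link between two atoms is lost outright. C4-N5 is drawn triple on the left and double on the right, and the bond joining C8 to N1 is also drawn triple on the left and double on the right.

What sits at the reacting atoms? C8 carries a para-fluorophenyl group and C4 a trifluoromethyl group. C7 is a methylene end with two hydrogens, and N5 bears no substituent.

The level is B3LYP-D3(BJ)/def2-SVP in the gas phase, for geometries and harmonic frequencies too; the class is one in which two molecules become one; each reaction energy is the difference between the separate, relaxed molecules of the two sides: what the product side has, less what the reactant side has.

This step's reaction energy: -70.4 kcal/mol in electronic energy, -65.2 kcal/mol with zero-point energy; the correction is +5.2 kcal/mol.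

Zero-point energy is what vibrations hold even at absolute zero, and the correction is its change from the reactant side to the product side; two molecules end as one, so free motion has turned into further vibrations, and the product side holds more zero-point energy.

For the 30,156 computed steps of whatever class in which two molecules become one, the largest with 28 non-hydrogen atoms, the correction has a median of +4.5 kcal/mol, and four in five lie between +3.4 kcal/mol and +5.6 kcal/mol; where no class is known, the rule by the count of molecules serves: add 4.5 kcal/mol to the electronic reaction energy and keep a margin of 1.1 kcal/mol. That count is mostly of cycloadditions, though, and a whole class of any kind can lie outside its margin.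

Taken by itself, this class has 54 counted steps with a median correction of +5.3 kcal/mol, and +5.0 kcal/mol to +5.9 kcal/mol holds four in five; the step told here stands inside that range.

The class's rule gives a further step's reaction energy with zero-point energy as its electronic reaction energy plus 5.3 kcal/mol, and its margin is 0.6 kcal/mol, and at least four in five of the counted corrections lie that near the median; neither margin says how accurate a reaction energy is at this level: each measures the spread of the correction.

For this step the count of molecules alone leads to -65.9 kcal/mol, the calculation to -65.2 kcal/mol: a gap of 0.7 kcal/mol, inside the count's margin of 1.1 kcal/mol.

With the class's median instead, -70.4 kcal/mol plus 5.3 kcal/mol makes -65.1 kcal/mol, 0.1 kcal/mol away from the computed -65.2 kcal/mol, inside the class's margin of 0.6 kcal/mol; here the class's rule comes nearer.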